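I start with the drawing: `FC(F)(F)[C:5](C(F)(F)F)=[O+:1][O-:2].C[OH:3]>>C[O:3][C:5](C(F)(F)F)(C(F)(F)F)[O:1][OH:2]`. Two trifluoromethyl groups sit on C5, and nothing else on that carbon carries a hydrogen or a further carbon chain. C5 is also double-bonded to O1. O1 bears the formal positive charge and is joined to O2, which ends the chain and bears the formal negative charge. On the other molecule, O3 carries a methyl group and H3.

The step drawn here, read from left to right, is an addition of the O-H bond of a single water or alcohol molecule across a carbonyl oxide, computed in the gas phase.

Partner A is `[O-:2][O+:1]=[C:5](C(F)(F)F)C(F)(F)F`, which bears O1, O2 and C5, and partner B is `C[OH:3]`, which bears O3 and H3.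

Now I take stock of the bonds. Two bonds form and one breaks. C5-O3 forms. O2-H3 forms. O3-H3 breaks. C5-O1 drops to a single bond. The oxygen-oxygen bond is drawn on both sides, and I leave it alone. The two trifluoromethyl groups stay on C5 throughout. That settles the drawing, and three questions stay open. Which partner gives up electrons? Is this one event or several? How far has each bond come at the saddle point?

I take electrons next and compare the two possible orbital pairings. For the relevant pair, I have the HOMO of partner B at -7.3 eV at B3LYP-D3(BJ)/def2-SVP and the LUMO of partner A at -4.1 eV at B3LYP-D3(BJ)/def2-SVP. Then I compare the two pairings directly: the gap from the HOMO of partner A to the LUMO of partner B at B3LYP-D3(BJ)/def2-SVP, 9.4 eV, is larger than the gap from the HOMO of partner B to the LUMO of partner A at B3LYP-D3(BJ)/def2-SVP, 3.2 eV. Does charge move along that line? I fix my terms here: the charges are IAO charges and the bond orders are of Wiberg's kind, in the IAO basis, at B3LYP-D3(BJ)/def2-SVP. The answer comes from the saddle point: partner B has given up 0.15 e of charge at the transition state.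

Now the shape of the path. The path has a single stage.

I go to the geometry. The saddle point shows C5-O3 at 2.05 Å and O2-H3 at 1.69 Å and O3-H3 at 1.02 Å at the transition state. I set beside that O3-H3 measuring 0.97 Å at the reactant end of the path. For the two new bonds, I take C5-O3 measuring 1.38 Å at the product end of the path and O2-H3 measuring 0.97 Å.

How far has each bond travelled? I take the carbon end of the oxygen attack on its own: C5-O3 has made 24% of its change in bond order at the transition state. Then I turn to the moving hydrogen. At the transition state, O2-H3 and O3-H3 are about equally far along, and along the path O2-H3 and O3-H3 change together. I want one figure for all three: on average the three forming and breaking bonds stand at 19% of their change in bond order at the transition state. Where does that place the saddle point between the two ends? The transition state is early.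

Only now do I ask about energy. I fix the convention: energies are given in free energy (harmonic, 1 atm) at ωB97M-V/def2-TZVP//B3LYP-D3(BJ)/def2-SVP in the gas phase, unless something else is named, and a barrier is counted from the complex of the two partners. How high is the climb? The calculation gives a 2.7 kcal/mol barrier in free energy (harmonic, 1 atm) above the complex of the two partners at ωB97M-V/def2-TZVP//B3LYP-D3(BJ)/def2-SVP in the gas phase.

One question remains: where does the step end? The computed path closes with a -50.0 kcal/mol reaction energy in free energy (harmonic, 1 atm) between the minima at the two ends of the path at ωB97M-V/def2-TZVP//B3LYP-D3(BJ)/def2-SVP in the gas phase.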